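Four bonds have to change in `C[Se:6]c1ccco1.FC(F)(F)[C:5](=[O:1])[O:9][OH:7]>>C[Se@@:6](c1ccco1)=[O:7].FC(F)(F)[C:5]([OH:1])=[O:9]`: Se6-O7 and H7-O1 form, while O7-H7 and O7-O9 break. As drawn, from left to right, this step is an oxidation of a selenide to the selenoxide by a peracid. Reading the drawing, Se6 carries a methyl group and a furan ring. O7 carries H7 and is joined through O9 to C5, which bears O1 and the trifluoromethyl group. On the product side, O7 sits on Se6 and the former H7 sits on O1, C5-O1 drops to a single bond and O9-C5 rises to a double bond.

A sceptic asks two things before accepting any barrier for this change. How high is the saddle point, and what exactly does that figure count? Energies are given in electronic energy at ωB97M-V/def2-TZVP//B3LYP-D3(BJ)/def2-SVP in the gas phase and a barrier is counted from the complex of the two partners, unless something else is named. On those terms, the saddle point stands at a 17.3 kcal/mol barrier at ωB97M-V/def2-TZVP//B3LYP-D3(BJ)/def2-SVP in the gas phase, in electronic energy, above the complex of the two partners.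

Bare electronic energy describes motionless nuclei, so what happens once vibration enters? With zero-point energy, the calculation arrives at a 16.0 kcal/mol barrier at ωB97M-V/def2-TZVP//B3LYP-D3(BJ)/def2-SVP in the gas phase, in electronic energy with zero-point energy, above the complex of the two partners. What of the enthalpy? Here the figure is a 15.9 kcal/mol barrier at ωB97M-V/def2-TZVP//B3LYP-D3(BJ)/def2-SVP in the gas phase, in enthalpy, above the complex of the two partners. Free energy comes next, and its harmonic form brings a 13.7 kcal/mol barrier at ωB97M-V/def2-TZVP//B3LYP-D3(BJ)/def2-SVP in the gas phase, in free energy (harmonic, 1 atm), above the complex of the two partners. Does the treatment of low modes matter? That treatment yields a 15.0 kcal/mol barrier at ωB97M-V/def2-TZVP//B3LYP-D3(BJ)/def2-SVP in the gas phase, in free energy (low modes after Grimme, 1 atm), above the complex of the two partners. One more choice remains open. The standard state of a free energy for dissolved species is the reference concentration at which each species is counted. On the molar reference, the harmonic treatment brings a 13.7 kcal/mol barrier at ωB97M-V/def2-TZVP//B3LYP-D3(BJ)/def2-SVP in the gas phase, in free energy (harmonic, 1 M), above the complex of the two partners. The low-mode treatment on that reference brings a 15.0 kcal/mol barrier at ωB97M-V/def2-TZVP//B3LYP-D3(BJ)/def2-SVP in the gas phase, in free energy (low modes after Grimme, 1 M), above the complex of the two partners. What does this same choice of energy do at the level of the geometry itself? The barrier, counted from the complex of the two partners, falls by 2.3 kcal/mol when free energy (low modes after Grimme, 1 M) takes the place of electronic energy at B3LYP-D3(BJ)/def2-SVP in the gas phase.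

Then comes the electronic structure method. Are these figures tied to one functional? Keeping the structures fixed isolates that question. With the saddle point and the minima on both sides kept as optimised at B3LYP-D3(BJ)/def2-SVP, the barrier in electronic energy above the complex of the two partners in the gas phase comes to 12.7 kcal/mol at B3LYP-D3(BJ)/def2-SVP, 19.3 kcal/mol at M06-2X/def2-TZVP, 14.7 kcal/mol at PBE0-D3(BJ)/def2-SVP, 19.9 kcal/mol at ωB97X-D/def2-SVP and 17.3 kcal/mol at ωB97M-V/def2-TZVP. How large is each change against the geometry's own level? First, set against B3LYP-D3(BJ)/def2-SVP, M06-2X/def2-TZVP//B3LYP-D3(BJ)/def2-SVP raises the barrier, counted from the complex of the two partners, by 6.6 kcal/mol; both barriers are in electronic energy in the gas phase. Next, set against B3LYP-D3(BJ)/def2-SVP, PBE0-D3(BJ)/def2-SVP//B3LYP-D3(BJ)/def2-SVP raises the barrier, counted from the complex of the two partners, by 2.0 kcal/mol; both barriers are in electronic energy in the gas phase. Finally, set against B3LYP-D3(BJ)/def2-SVP, ωB97X-D/def2-SVP//B3LYP-D3(BJ)/def2-SVP raises the barrier, counted from the complex of the two partners, by 7.2 kcal/mol; both barriers are in electronic energy in the gas phase.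

What remains to be tested is the surrounding medium, and two solvents, each in two continuum models, put that question. For the first solvent, going from the gas phase to a conductor-like polarizable continuum model of acetonitrile at B3LYP-D3(BJ)/def2-SVP, in electronic energy, lowers the barrier, counted from the complex of the two partners, by 2.3 kcal/mol, and going from the gas phase to the SMD (solvation model based on density) continuum model of acetonitrile at B3LYP-D3(BJ)/def2-SVP, in electronic energy, lowers the barrier, counted from the complex of the two partners, by 2.4 kcal/mol. For the second, going from the gas phase to a conductor-like polarizable continuum model of toluene at B3LYP-D3(BJ)/def2-SVP, in electronic energy, lowers the barrier, counted from the complex of the two partners, by 1.2 kcal/mol, and going from the gas phase to the SMD (solvation model based on density) continuum model of toluene at B3LYP-D3(BJ)/def2-SVP, in electronic energy, lowers the barrier, counted from the complex of the two partners, by 1.2 kcal/mol.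

Where does the step lead? The step has a -37.1 kcal/mol reaction energy at B3LYP-D3(BJ)/def2-SVP in the gas phase, in electronic energy, between the minima at the two ends of the path. The step shows a -41.0 kcal/mol reaction energy at ωB97M-V/def2-TZVP//B3LYP-D3(BJ)/def2-SVP in the gas phase, in electronic energy, between the minima at the two ends of the path.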